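`CO[C:3](=[CH2:2])[N-:5][N+:4]#[C:9]C(C)C`

Notes for later, on one saddle point and the several numbers it carries.

Look at the atoms before anything else. C3 carries the methoxy group and sits in a double bond to the methylene end, C2. C3 also holds N5, which bears the formal negative charge. Then comes N4 with the formal positive charge, triple-bonded to C9, and C9 carries the isopropyl group.

The reaction as drawn: `CO[C:3](=[CH2:2])[N-:5][N+:4]#[C:9]C(C)C>>CO[C:3]1=[N:5][N:4]=[C:9](C(C)C)[CH2:2]1`.

The two ends of the chain, C2 and C9, meet. C9-C2 is the new bond. C3-C2 drops to a single bond, N5-C3 rises to a double bond, and C9-N4 goes from triple to double as drawn. The methoxy group stays on C3 and the isopropyl group stays on C9. The product is neutral, a ring of five atoms.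

The step drawn here, read from left to right, is a 1,5-electrocyclisation of an N-vinyl nitrile imine.

How high is the climb to this closure? And what happens to that number when the kind of energy, the level or the medium changes?

As the baseline, energies are given in electronic energy at ωB97M-V/def2-TZVP//B3LYP-D3(BJ)/def2-SVP in the gas phase and a barrier is counted from the reactant at its lowest located minimum, unless something else is named. On that footing, the ring closure faces a barrier that comes to 11.3 kcal/mol in electronic energy above the reactant at its lowest located minimum at ωB97M-V/def2-TZVP//B3LYP-D3(BJ)/def2-SVP in the gas phase.

Now the kinds of energy, one term at a time, starting from that bare electronic value. Zero-point energy is the vibrational energy a molecule keeps even in its lowest vibrational state. With this term included, the closure has a barrier that comes to 10.7 kcal/mol in electronic energy with zero-point energy above the reactant at its lowest located minimum at ωB97M-V/def2-TZVP//B3LYP-D3(BJ)/def2-SVP in the gas phase.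

Enthalpy is next, with a barrier that comes to 10.0 kcal/mol in enthalpy above the reactant at its lowest located minimum at ωB97M-V/def2-TZVP//B3LYP-D3(BJ)/def2-SVP in the gas phase.

Free energy brings a barrier that comes to 12.8 kcal/mol in free energy (harmonic, 1 atm) above the reactant at its lowest located minimum at ωB97M-V/def2-TZVP//B3LYP-D3(BJ)/def2-SVP in the gas phase.

A different treatment of the low modes leaves the closure with a barrier that comes to 11.8 kcal/mol in free energy (low modes after Grimme, 1 atm) above the reactant at its lowest located minimum at ωB97M-V/def2-TZVP//B3LYP-D3(BJ)/def2-SVP in the gas phase.

Then the standard state. The harmonic treatment gives a barrier that comes to 12.8 kcal/mol in free energy (harmonic, 1 M) above the reactant at its lowest located minimum at ωB97M-V/def2-TZVP//B3LYP-D3(BJ)/def2-SVP in the gas phase. The treatment of low modes gives a barrier that comes to 11.8 kcal/mol in free energy (low modes after Grimme, 1 M) above the reactant at its lowest located minimum at ωB97M-V/def2-TZVP//B3LYP-D3(BJ)/def2-SVP in the gas phase.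

What does a change of level do to this saddle point? Keeping the structures of the saddle point and of the minima on both sides as B3LYP-D3(BJ)/def2-SVP gave them, the barrier in electronic energy above the reactant at its lowest located minimum in the gas phase is 13.6 kcal/mol at B3LYP-D3(BJ)/def2-SVP, 13.0 kcal/mol at B3LYP/6-31G(d), 13.7 kcal/mol at ωB97X-D/def2-SVP and 11.3 kcal/mol at ωB97M-V/def2-TZVP. Taking the shifts one at a time: set against B3LYP-D3(BJ)/def2-SVP, B3LYP/6-31G(d)//B3LYP-D3(BJ)/def2-SVP moves the barrier, counted from the reactant at its lowest located minimum, by 0.6 kcal/mol: the two values count as about the same; both barriers are in electronic energy in the gas phase. Likewise, set against B3LYP-D3(BJ)/def2-SVP, ωB97X-D/def2-SVP//B3LYP-D3(BJ)/def2-SVP moves the barrier, counted from the reactant at its lowest located minimum, by 0.1 kcal/mol: the two values count as about the same; both barriers are in electronic energy in the gas phase.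

What does a surrounding continuum do to the climb? For one solvent, the barrier, counted from the reactant at its lowest located minimum, moves by 0.1 kcal/mol on the way from the gas phase into the SMD (solvation model based on density) continuum model of acetonitrile, at B3LYP-D3(BJ)/def2-SVP, in electronic energy: the two values count as about the same. For the other solvent, the barrier, counted from the reactant at its lowest located minimum, moves by 0.5 kcal/mol on the way from the gas phase into the SMD (solvation model based on density) continuum model of toluene, at B3LYP-D3(BJ)/def2-SVP, in electronic energy: the two values count as about the same.

Last comes where the step leads. The closure has a reaction energy of -44.4 kcal/mol in electronic energy between the minima at the two ends of the path at B3LYP-D3(BJ)/def2-SVP in the gas phase. The ring shows a reaction energy of -55.1 kcal/mol in electronic energy between the minima at the two ends of the path at ωB97M-V/def2-TZVP//B3LYP-D3(BJ)/def2-SVP in the gas phase.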